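Start with the groups on and next to the reacting atoms in `N#CC[C:5]#[N+:7][S-:9].CO[C@H](C)[CH:1]=[O:2]>>CO[C@H](C)[C@@H:1]1[C:5](CC#N)=[N:7][S:9][O:2]1`. As drawn, from left to right, this step is a 1,3-dipolar cycloaddition of a nitrile sulfide to a carbonyl group. This way round is one of two ways in which these two partners could add; calculation alone does not settle which way such partners take in an experiment. In the nitrile sulfide `N#CC[C:5]#[N+:7][S-:9]`, C5 is the carbon of the triple bond to N7, and it carries a methylene group that bears a cyano group. N7 has a formal positive charge, and S9, bonded to N7, has a formal negative charge. The partner `CO[C@H](C)[CH:1]=[O:2]` is an aldehyde: C1 carries one hydrogen, is double-bonded to O2 and is joined to a stereocentre that bears a methoxy group and a methyl group. Two bonds form, C5-C1 and S9-O2. C1-O2 drops to a single bond. C5-N7, triple in the nitrile sulfide, is a double bond in the product. The product `CO[C@H](C)[C@H:1]1[O:2][S:9][N:7]=[C:5]1CC#N` has a five-membered ring made of C1, C5, N7, S9 and O2, and it has no formal charges. C1 is now a stereocentre too, drawn with one configuration, and it bears a hydrogen, O2, C5 and the carbon with the methoxy group. All barriers rest on electronic energies from B3LYP-D3(BJ)/def2-SVP; the structures are the gas-phase ones throughout, and a solvent model is laid on them in single-point calculations; a barrier is counted from the separated molecules. This step has a barrier of 5.1 kcal/mol in the gas phase and one of 7.9 kcal/mol in a conductor-like polarizable continuum model of toluene: the change of medium shifts the barrier by +2.8 kcal/mol. Looking at all 52 counted steps of this class, the shifts centre on a median of +1.9 kcal/mol, with eight of ten inside +1.2 kcal/mol to +2.7 kcal/mol; this step does not belong to those counted and lies above that span; the remark given above for this step is of the kind for which most steps were kept out of such counts. Turning to a further step of this class, to get the barrier in the conductor-like model of toluene, add 1.9 kcal/mol to the one in the gas phase, plus or minus 0.8 kcal/mol, the span's greatest distance from the median; the margin speaks of the shift alone and leaves open whether the continuum model is right. Worked through for this step, 5.1 kcal/mol plus 1.9 kcal/mol equals 7.0 kcal/mol; the calculation in the conductor-like model of toluene gives 7.9 kcal/mol; the two lie 0.9 kcal/mol apart, outside the margin; the barrier in the gas phase, left as it is, lies 2.8 kcal/mol from the value computed in the conductor-like model of toluene.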